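Read off the structures as drawn, `C[N-:8][N+:7]#[C:2]C(F)(F)F.C[C:5]#[C:1]C=O>>C[n:8]1[n:7][c:2](C(F)(F)F)[c:1](C=O)[c:5]1C` has a trifluoromethyl group on C2 and a methyl group on N8 of the one molecule, with an aldehyde group on C1 and a methyl group on C5 of the other. N7 carries no group of its own and stands between N8 and C2. C1 and C5 are joined by a triple bond, and the drawing shows the same bond type between N7 and C2. As drawn, from left to right, this step is a 1,3-dipolar cycloaddition of a nitrile imine to an alkyne. Two bonds form, C2-C1 and N8-C5, and the reacting atoms make a ring of five atoms at the transition state. In the drawn product that ring holds N8, N7, C2, C1 and C5, with all four groups still in place.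

The forecaster reasoned that the trifluoromethyl group would drain electron density from the dipole and weaken it as a nucleophile. It reasoned that the aldehyde group would lower the lowest unoccupied level of the alkyne and make C5 the electrophilic end. The forecaster judged the pairing of N8 with C5 and of C2 with C1 to be electronically matched. It expected a reasonably early transition state from that pairing with only slight drag from the methyl group on C5. The forecaster argued that the reaction energy should be governed by the change from two triple bonds and a charged dipole to a ring with strong new sigma bonds. It expected the aldehyde group in conjugation with the new ring to add further stabilisation.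

To put a height on the step, note that the level is ωB97M-V/def2-TZVP//B3LYP-D3(BJ)/def2-SVP in the gas phase and the energies are given in electronic energy, unless something else is named; a barrier is counted from the complex of the two partners. The calculation finds a 13.6 kcal/mol barrier in electronic energy above the complex of the two partners at ωB97M-V/def2-TZVP//B3LYP-D3(BJ)/def2-SVP in the gas phase. The blind forecast of 13.0 kcal/mol for the barrier in electronic energy above the complex of the two partners at ωB97M-V/def2-TZVP//B3LYP-D3(BJ)/def2-SVP in the gas phase was 0.6 kcal/mol too low, which counts as a hit.

Now the same geometries at other levels. With the saddle point and the minima on both sides kept as optimised at B3LYP-D3(BJ)/def2-SVP, the barrier in electronic energy above the complex of the two partners in the gas phase comes to 11.9 kcal/mol at B3LYP-D3(BJ)/def2-SVP, 13.0 kcal/mol at B3LYP/6-31G(d), 12.8 kcal/mol at B3LYP-D3(BJ)/def2-TZVP, 14.9 kcal/mol at M06-2X/def2-TZVP and 13.6 kcal/mol at ωB97M-V/def2-TZVP. Each can also be set against the number at the level of the geometries. In electronic energy in the gas phase, the change from B3LYP-D3(BJ)/def2-SVP to B3LYP/6-31G(d)//B3LYP-D3(BJ)/def2-SVP raises the barrier, counted from the complex of the two partners, by 1.1 kcal/mol. Then, in electronic energy in the gas phase, the change from B3LYP-D3(BJ)/def2-SVP to B3LYP-D3(BJ)/def2-TZVP//B3LYP-D3(BJ)/def2-SVP moves the barrier, counted from the complex of the two partners, by 1.0 kcal/mol, which counts as about the same. Likewise, in electronic energy in the gas phase, the change from B3LYP-D3(BJ)/def2-SVP to M06-2X/def2-TZVP//B3LYP-D3(BJ)/def2-SVP raises the barrier, counted from the complex of the two partners, by 3.0 kcal/mol.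

The last variation is the surrounding medium. Going from the gas phase to a conductor-like polarizable continuum model of acetonitrile at B3LYP-D3(BJ)/def2-SVP, in electronic energy, lowers the barrier, counted from the complex of the two partners, by 1.8 kcal/mol. Next, going from the gas phase to the SMD (solvation model based on density) continuum model of acetonitrile at B3LYP-D3(BJ)/def2-SVP, in electronic energy, lowers the barrier, counted from the complex of the two partners, by 1.8 kcal/mol. The other solvent comes after these. Going from the gas phase to a conductor-like polarizable continuum model of toluene at B3LYP-D3(BJ)/def2-SVP, in electronic energy, moves the barrier, counted from the complex of the two partners, by 0.8 kcal/mol, which counts as about the same. Likewise, going from the gas phase to the SMD (solvation model based on density) continuum model of toluene at B3LYP-D3(BJ)/def2-SVP, in electronic energy, moves the barrier, counted from the complex of the two partners, by 0.8 kcal/mol, which counts as about the same.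

The path leads to the ring of `Cc1c(C=O)c(C(F)(F)F)nn1C`. The calculation yields a reaction energy in electronic energy between the minima at the two ends of the path at B3LYP-D3(BJ)/def2-SVP in the gas phase that comes to -112.6 kcal/mol. Beside it stands a reaction energy in electronic energy between the minima at the two ends of the path at ωB97M-V/def2-TZVP//B3LYP-D3(BJ)/def2-SVP in the gas phase that comes to -116.3 kcal/mol. The blind forecast of -76.0 kcal/mol for the reaction energy in electronic energy between the minima at the two ends of the path at ωB97M-V/def2-TZVP//B3LYP-D3(BJ)/def2-SVP in the gas phase was 40.3 kcal/mol too high.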